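Take two thiols that differ in one group: the cyano member, `CC(C)(S)C#N`, and the ethyl member, `CCC(C)(C)S`. Each meets the same partner, `C[C:9](C)=[O+:6][O-:7]`, in which C9 carries two methyl groups and a double bond to O6, O6 bears the formal plus charge, and the outer oxygen O7 bears the formal minus charge. What do these two thiols, and the two others beside them, have in common, and what sets them apart?

The common part can be read off one reaction as drawn, here for the cyano member: `C[C:9](C)=[O+:6][O-:7].CC(C)(C#N)[SH:2]>>CC(C)(C#N)[S:2][C:9](C)(C)[O:6][OH:7]`. Two bonds form and one breaks. C9-S2 forms, O7-H2 forms and S2-H2 breaks, and C9-O6 drops to a single bond. O6 and O7 stay joined, and the product of the same member, `CC(C)(C#N)[S:2][C:9](C)(C)[O:6][OH:7]`, carries on C9 two methyl groups, the sulfur S2 and a chain of two oxygens that ends in H2. The same atoms react in all four members, with the same partner, and the whole change happens in the same step.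

Where, then, do the members differ? In every thiol S2 sits on a carbon with two methyl groups, and the fourth substituent on that carbon is the one that varies. It stands one atom away from S2 and has no bond to change in the reaction. In the cyano member the cyano group sits directly on that carbon. In the methoxycarbonyl member, `COC(=O)C(C)(C)[SH:2]`, the ester group sits there, joined through its carbonyl carbon. In the ethyl member a methylene stands on that carbon and carries a methyl group. In the cyanomethyl member, `CC(C)([SH:2])CC#N`, a methylene stands there too, and it carries a cyano group. As drawn, then, the members fall into two pairs: the cyano and methoxycarbonyl members have a carbon with a multiple bond next to the carbon bearing S2, and the ethyl and cyanomethyl members have a methylene in that place. The cyanomethyl member belongs to the second pair, yet it shares its cyano group with the first.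

How high is the barrier for each of the four? Here the level is ωB97M-V/def2-TZVP//B3LYP-D3(BJ)/def2-SVP in the gas phase, energies are told in electronic energy and a barrier is measured from the separated molecules, save where something else is named. In rising order of the barrier in electronic energy above the separated molecules at ωB97M-V/def2-TZVP//B3LYP-D3(BJ)/def2-SVP in the gas phase: the cyano member, -7.7 kcal/mol; the methoxycarbonyl member, -3.7 kcal/mol, and the cyanomethyl member, -2.9 kcal/mol, about the same; the ethyl member, -1.1 kcal/mol. Across the members, the calculation finds a range of 6.6 kcal/mol between the lowest and the highest value of the barrier in electronic energy above the separated molecules at ωB97M-V/def2-TZVP//B3LYP-D3(BJ)/def2-SVP in the gas phase in the series. A second count on the same structures gives a range of 5.8 kcal/mol between the lowest and the highest value of the barrier in electronic energy above the separated molecules at B3LYP-D3(BJ)/def2-SVP in the gas phase in the series. For the pair we began with, that second count holds a barrier of -12.5 kcal/mol in electronic energy above the separated molecules at B3LYP-D3(BJ)/def2-SVP in the gas phase for the cyano member. Beside it stands a barrier of -6.7 kcal/mol in electronic energy above the separated molecules at B3LYP-D3(BJ)/def2-SVP in the gas phase for the ethyl member.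

Which other quantity changes along with these numbers from member to member? One candidate is the energy of the whole step, from the separate molecules to the product. In rising order of the reaction energy in electronic energy between the separate, relaxed molecules of the two sides at ωB97M-V/def2-TZVP//B3LYP-D3(BJ)/def2-SVP in the gas phase: the methoxycarbonyl member, -44.1 kcal/mol; the cyano member, -42.1 kcal/mol; the cyanomethyl member, -38.8 kcal/mol, and the ethyl member, -38.7 kcal/mol, about the same. Does the reaction energy go along with the barrier here?

Among the four members, in three of the four pairs that differ in both, the lower barrier in electronic energy above the separated molecules at ωB97M-V/def2-TZVP//B3LYP-D3(BJ)/def2-SVP in the gas phase goes with the lower reaction energy between the separate, relaxed molecules of the two sides, in the other one with the higher; in one further pair the barrier differs though the reaction energy does not.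

Now the saddle point itself. Bond orders are Wiberg bond orders in the IAO basis and charges are IAO charges, at B3LYP-D3(BJ)/def2-SVP. How far has the path come there? The transition state is early in all four members. The sulfur and the carbon of the partner are the atoms of the new bond at that point. How long is C9-S2 in each member? In rising order of the length of C9-S2 at the transition state: the ethyl member, 2.65 Å; the cyanomethyl member, 2.71 Å; the cyano member, 2.91 Å; the methoxycarbonyl member, 2.98 Å. Does that distance go along with the barrier?

Among the four members, in four of the five pairs that differ in both, the lower barrier in electronic energy above the separated molecules at ωB97M-V/def2-TZVP//B3LYP-D3(BJ)/def2-SVP in the gas phase goes with the longer C9-S2 distance at the transition state, in the other one with the shorter.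

The hydrogen is the other atom in motion, and H2 passes from S2 to O7 in this step. How long is O7-H2 in each member? In rising order of the length of O7-H2 at the transition state: the cyano member, 1.29 Å, and the methoxycarbonyl member, 1.30 Å, about the same; the cyanomethyl member, 1.41 Å; the ethyl member, 1.46 Å. Does that distance go along with the barrier?

Among the four members, in every pair that differs in both, the lower barrier in electronic energy above the separated molecules at ωB97M-V/def2-TZVP//B3LYP-D3(BJ)/def2-SVP in the gas phase goes with the shorter O7-H2 distance at the transition state; in one further pair the barrier differs though that distance does not.

The bond that H2 leaves is S2-H2. In rising order of the length of S2-H2 at the transition state: the ethyl member, 1.49 Å, and the cyanomethyl member, 1.52 Å, about the same; the methoxycarbonyl member, 1.58 Å, and the cyano member, 1.59 Å, about the same. Are the two bonds to H2 in balance, member by member? O7-H2 and S2-H2 are about equally far along at the transition state of the cyano member, and O7-H2 and S2-H2 are about equally far along at the transition state of the ethyl member. For the other pair of thiols the answer reads alike: at the transition state of the methoxycarbonyl member, O7-H2 and S2-H2 are about equally far along, and at the transition state of the cyanomethyl member, O7-H2 and S2-H2 are about equally far along. Next to that stands a second comparison: S2-H2 and C9-S2 are about equally far along at the transition state of the cyanomethyl member.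

What remains is the charge on the atoms that react, and how it differs between the members at the saddle point. Start with the carbon of the partner. In rising order of the charge on C9 at the transition state: the ethyl member, 0.34 e, and the cyanomethyl member, 0.35 e, about the same; the cyano member, 0.38 e, and the methoxycarbonyl member, 0.38 e, about the same. What of the oxygen that takes up the hydrogen? In rising order of the charge on O7 at the transition state: the ethyl member, -0.43 e, and the cyanomethyl member, -0.42 e, about the same; the cyano member, -0.39 e, and the methoxycarbonyl member, -0.39 e, about the same. And the hydrogen in transit? In rising order of the charge on H2 at the transition state: the ethyl member, 0.15 e, and the cyanomethyl member, 0.16 e, about the same; the cyano member, 0.19 e, and the methoxycarbonyl member, 0.19 e, about the same. The sulfur is the last atom to ask about, and here the two pairs drawn at the outset can be set side by side. The pair with a methylene next to the carbon bearing the sulfur has -0.17 e on S2 at the transition state of the ethyl member and -0.19 e on S2 at the transition state of the cyanomethyl member. The pair with a multiple-bonded carbon in that place has -0.26 e on S2 at the transition state of the cyano member and -0.28 e on S2 at the transition state of the methoxycarbonyl member.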